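`CC(=O)[N-:5]/[N+:2](C)=[N:6]/C.CC[C:3]#[C:4]C`

What does swapping the ethyl group on C3 of the alkyne for a difluoromethyl group do to this ring closure?

Start with the groups as drawn. The ethyl member runs as `CC(=O)[N-:5]/[N+:2](C)=[N:6]/C.CC[C:3]#[C:4]C>>CC[C:3]1=[C:4](C)[N:6](C)[N:2](C)[N:5]1C(C)=O`, and the difluoromethyl member runs as `CC(=O)[N-:5]/[N+:2](C)=[N:6]/C.C[C:4]#[C:3]C(F)F>>CC(=O)[N:5]1[N:2](C)[N:6](C)[C:4](C)=[C:3]1C(F)F`. In the three-nitrogen partner, `CC(=O)[N-:5]/[N+:2](C)=[N:6]/C`, N5 carries the acetyl group and a formal negative charge, N2 carries a methyl group and a formal positive charge, and N6 carries a methyl group. The alkyne has a methyl group on C4 in both members. The group on C3 is the one that varies. C3 is itself a reacting atom. N5-C3 forms there and N6-C4 forms at the other alkyne carbon, and the product holds a five-membered ring.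

From the structures alone, the forecaster reasoned that the nitrogen partner would act as the nucleophile and the alkyne as the acceptor. It expected the ethyl group to raise the empty orbitals of the alkyne, the wrong direction for that pairing. The forecaster thought the two fluorines would pull electron density out of the triple bond and would lower its empty orbital. It argued that a weak contact from the difluoromethyl hydrogen to the nitrogens could stabilise the complex and eat into that advantage. The forecaster concluded that the difluoromethyl member would have the lower barrier and guessed how wide the gap would be.

Unless the sentence names something else, read every energy as electronic energy at ωB97M-V/def2-TZVP on geometries from B3LYP-D3(BJ)/def2-SVP in the gas phase and every barrier as measured from the complex of the two partners. The blind forecast that the difluoromethyl member would have the lower barrier holds: the barrier in electronic energy above the complex of the two partners at ωB97M-V/def2-TZVP//B3LYP-D3(BJ)/def2-SVP in the gas phase for the difluoromethyl member, 17.2 kcal/mol, is lower than that for the ethyl member, 18.6 kcal/mol. As for the size of that gap, the blind forecast of 2.5 kcal/mol for the gap by which the difluoromethyl member would lie below the other, both barriers taken in electronic energy above the complex of the two partners at ωB97M-V/def2-TZVP//B3LYP-D3(BJ)/def2-SVP in the gas phase, came out 1.1 kcal/mol too large, which counts as a hit. Stated for the swap itself, the barrier in electronic energy above the complex of the two partners at ωB97M-V/def2-TZVP//B3LYP-D3(BJ)/def2-SVP in the gas phase of the difluoromethyl member lies 1.4 kcal/mol below that of the ethyl member.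

Now look at each transition state. Bond orders are Wiberg bond orders in the IAO basis and charges are IAO charges, at B3LYP-D3(BJ)/def2-SVP. The varied group stands on C3. The next bond to ask about is N5-C3. In the optimised structures, N5-C3 at the transition state of the ethyl member, 2.21 Å, is longer than that bond at the transition state of the difluoromethyl member, 2.16 Å. The other forming bond and the two terminal nitrogens come next: the two members are about the same in the N6-C4 distance, the charge on N6 and the charge on N5, all at the transition state. Within the ethyl member, N6-C4 at the transition state of the ethyl member, 2.19 Å, and N5-C3, 2.21 Å, are about the same. Within the difluoromethyl member, N6-C4 at the transition state of the difluoromethyl member, 2.20 Å, is longer than N5-C3, 2.16 Å. How far has each bond come? N6-C4 and N5-C3 are about equally far along at the transition state of the ethyl member, and at the transition state of the difluoromethyl member, N5-C3 and N6-C4 are about equally far along. Where on the path do these structures stand? The transition state is early in both members. Where does the step end? In the calculation, the reaction energy in electronic energy between the minima at the two ends of the path at ωB97M-V/def2-TZVP//B3LYP-D3(BJ)/def2-SVP in the gas phase for the difluoromethyl member, -53.5 kcal/mol, is lower than that for the ethyl member, -50.0 kcal/mol.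

Last come the two alkyne carbons. For the carbon that bears the varied group, the charge on C3 at the transition state of the difluoromethyl member, -0.08 e, is more negative than that at the transition state of the ethyl member, -0.02 e. For the carbon that bears the methyl group, the charge on C4 at the transition state of the difluoromethyl member, -0.01 e, is more positive than that at the transition state of the ethyl member, -0.06 e. Does the charge on C4 at the transition state go along with the barrier here?

In this pair the lower barrier in electronic energy above the complex of the two partners at ωB97M-V/def2-TZVP//B3LYP-D3(BJ)/def2-SVP in the gas phase goes with the less negative charge on C4 at the transition state.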